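What does the transition state look like when this bicyclic compound comes apart, and how high is its barrier?

Begin with what the forecaster could see. It had the reaction as drawn, `C[C@@H]1[C@@H](CO)[C@H:5]2[C:1](=O)[O:8][C@@H:9]1[CH:6]=[CH:2]2>>O=[C:1]=[O:8].C[C@@H]1[C@@H](CO)[CH:5]=[CH:2][CH:6]=[CH:9]1`, along with the bonds that change, the level and the medium. It had no number from the calculation, and so nothing on energies or distances.

The step drawn here, read from left to right, is a retro-Diels-Alder loss of carbon dioxide from the bicyclic adduct of a 2-pyrone and an alkene.

Read the drawing from left to right. C1 and O8 leave as `O=[C:1]=[O:8]`, and the remaining carbon ring stays behind as the diene `C[C@H]1[CH:9]=[CH:6][CH:2]=[CH:5][C@@H]1CO`. The two bonds that break are C5-C1 and C9-O8. The reactant has C2-C6 drawn double and O8-C1 drawn single, while the product has C5-C2, C6-C9 and O8-C1 drawn double and C2-C6 drawn single. The methyl group stands on the ring carbon joined to C9, and the hydroxymethyl group stands on the ring carbon joined to C5.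

From this drawing the forecaster built its picture. It reasoned that C1 would have to move from a tetrahedral environment toward linear carbon dioxide, but it was mistaken about the starting geometry, since C1 is a trigonal planar carbonyl carbon in the reactant. It argued that both sigma bonds would have to stretch before the new pi bonds paid back. It thought that the entropy gain already felt at the transition state should take something off the barrier. The forecaster expected C5-C1 to be the more stretched of the two because C5 would be taking on diene character and C1 would be gaining conjugation with the oxygen lone pair. It assumed that C9-O8 would lag. It concluded that the transition state should sit roughly midway, since both bonds would be stretched and the new pi system would be only partly formed.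

Now to the calculation. What follows is free energy (harmonic, 1 atm) at M06-2X/def2-TZVP on geometries from B3LYP-D3(BJ)/def2-SVP in the gas phase, with each barrier counted from the minimum at the reactant end of the path, wherever nothing else is named. For the step as a whole the calculation has a reaction energy that comes to -9.9 kcal/mol in free energy (harmonic, 1 atm) between the minima at the two ends of the path at M06-2X/def2-TZVP//B3LYP-D3(BJ)/def2-SVP in the gas phase. The climb to the transition state is a barrier of 35.0 kcal/mol in free energy (harmonic, 1 atm) above the minimum at the reactant end of the path at M06-2X/def2-TZVP//B3LYP-D3(BJ)/def2-SVP in the gas phase. The blind forecast of 31.0 kcal/mol for the barrier in free energy (harmonic, 1 atm) above the minimum at the reactant end of the path at M06-2X/def2-TZVP//B3LYP-D3(BJ)/def2-SVP in the gas phase came out 4.0 kcal/mol too low.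

Next comes the carbon-carbon bond that breaks. In the optimised structures C5-C1 runs from a C5-C1 distance of 1.52 Å at the reactant end of the path to a C5-C1 distance of 1.75 Å at the transition state. The forecast of 2.25 Å for C5-C1 came out 0.50 Å too long.

The carbon-oxygen bond is the other one to inspect, and C9-O8 runs from a C9-O8 distance of 1.46 Å at the reactant end of the path to a C9-O8 distance of 2.26 Å at the transition state. The forecast of 2.05 Å for C9-O8 came out 0.21 Å too short.

The next question is what the bonding looks like at that point. Bond orders are Wiberg bond orders in the IAO basis and charges are IAO charges, at B3LYP-D3(BJ)/def2-SVP. The bond order of C5-C1 at the transition state, 0.63, is larger than that of C9-O8, 0.23. C5-C1 stands at 34% of its change in bond order at the transition state, and C9-O8 stands at 74% of its change in bond order. Along the path the bonds change in one stage, and along the path C5-C1 lags behind C9-O8. The forecaster's guess that C5-C1 would be the more stretched and that C9-O8 would lag did not hold.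

Around the ring that carries the new diene, the saddle point has a C5-C2 bond order of 1.26 at the transition state, a C6-C9 bond order of 1.45 and a C2-C6 bond order of 1.44. The departing carbon dioxide unit shows an O8-C1 bond order of 1.54. On average the two breaking bonds stand at 54% of their change in bond order.

On where the saddle point stands along the path: the blind forecast that the transition state would be central holds: this is a central transition state.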